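`Br/[CH:4]=[CH:5]/[CH:8]=[CH2:7].c1coc(C[CH:9]=[O:3])c1`

Bromine sits on C4, at one end of the diene, and C7 at the other end is a bare methylene end. C9 is the aldehyde carbon with O3 as its oxygen, and a methylene links C9 to a furan ring. The whole step as drawn: `Br/[CH:4]=[CH:5]/[CH:8]=[CH2:7].c1coc(C[CH:9]=[O:3])c1>>Br[C@@H:4]1[CH:5]=[CH:8][CH2:7][O:3][C@@H:9]1Cc1ccco1`.

The step drawn here, read from left to right, is a hetero-Diels-Alder reaction of a diene with a heterodienophile.

Two bonds form: C4-C9 and C7-O3. C5-C8 gains double-bond character. C4-C5 drops to a single bond, C8-C7 drops to a single bond, and C9-O3 drops to a single bond. The reacting atoms form a ring of six atoms at the transition state, and its shape is endo.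

How hard should this be from the structures alone? The forecaster reasoned that the orbitals of the carbonyl group would sit far in energy from those of the diene. It reasoned that no acid catalyst would be there to pull electron density from the oxygen. It thought bromine on C4 would get in the way at the end that must bond to C9. It expected the diene to pay for twisting into its cisoid form. The forecaster expected a barrier above that of a typical all-carbon case.

For the reaction energy, the forecaster reasoned that two pi bonds would become two sigma bonds with one carbon-carbon double bond kept. It thought the carbonyl pi bond would be strong and that the vicinal pair of substituents on the new ring would cost something. It expected an exothermic step, though much less so than a carbocyclic one.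

To put energies on this: energies are given in electronic energy at ωB97M-V/def2-TZVP//B3LYP-D3(BJ)/def2-SVP in the gas phase and a barrier is counted from the separated molecules, unless something else is named. The saddle point comes out with a barrier that comes to 23.1 kcal/mol above the separated molecules, in electronic energy at ωB97M-V/def2-TZVP//B3LYP-D3(BJ)/def2-SVP in the gas phase. The blind forecast of 28.5 kcal/mol for the barrier in electronic energy above the separated molecules at ωB97M-V/def2-TZVP//B3LYP-D3(BJ)/def2-SVP in the gas phase lies 5.4 kcal/mol over the calculated value.

Now the kind of energy. Zero-point energy is the vibrational energy that a molecule keeps even at absolute zero. With that term in, the step carries a barrier that comes to 25.5 kcal/mol above the separated molecules, in electronic energy with zero-point energy at ωB97M-V/def2-TZVP//B3LYP-D3(BJ)/def2-SVP in the gas phase. Enthalpy brings a barrier that comes to 24.4 kcal/mol above the separated molecules, in enthalpy at ωB97M-V/def2-TZVP//B3LYP-D3(BJ)/def2-SVP in the gas phase. Free energy comes with a barrier that comes to 39.7 kcal/mol above the separated molecules, in free energy (harmonic, 1 atm) at ωB97M-V/def2-TZVP//B3LYP-D3(BJ)/def2-SVP in the gas phase. The treatment of the low modes brings in a barrier that comes to 40.2 kcal/mol above the separated molecules, in free energy (low modes after Grimme, 1 atm) at ωB97M-V/def2-TZVP//B3LYP-D3(BJ)/def2-SVP in the gas phase. The other standard state gives a barrier that comes to 37.8 kcal/mol above the separated molecules, in free energy (harmonic, 1 M) at ωB97M-V/def2-TZVP//B3LYP-D3(BJ)/def2-SVP in the gas phase. Its counterpart for the treated low modes is a barrier that comes to 38.3 kcal/mol above the separated molecules, in free energy (low modes after Grimme, 1 M) at ωB97M-V/def2-TZVP//B3LYP-D3(BJ)/def2-SVP in the gas phase.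

Now the level of theory. With the saddle point and the minima on both sides kept as optimised at B3LYP-D3(BJ)/def2-SVP, the barrier in electronic energy above the separated molecules in the gas phase comes to 17.4 kcal/mol at B3LYP-D3(BJ)/def2-SVP, 19.5 kcal/mol at M06-2X/6-31G(d), 23.5 kcal/mol at M06-2X/def2-TZVP, 25.1 kcal/mol at ωB97X-D/def2-TZVP and 23.1 kcal/mol at ωB97M-V/def2-TZVP. Shift by shift: from B3LYP-D3(BJ)/def2-SVP to M06-2X/6-31G(d)//B3LYP-D3(BJ)/def2-SVP the barrier, counted from the separated molecules, rises by 2.1 kcal/mol; both barriers are in electronic energy in the gas phase. From B3LYP-D3(BJ)/def2-SVP to M06-2X/def2-TZVP//B3LYP-D3(BJ)/def2-SVP the barrier, counted from the separated molecules, rises by 6.1 kcal/mol; both barriers are in electronic energy in the gas phase. Likewise, from B3LYP-D3(BJ)/def2-SVP to ωB97X-D/def2-TZVP//B3LYP-D3(BJ)/def2-SVP the barrier, counted from the separated molecules, rises by 7.7 kcal/mol; both barriers are in electronic energy in the gas phase.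

Last, where the step leads. The path ends with a reaction energy that comes to -21.6 kcal/mol between the minima at the two ends of the path, in electronic energy at ωB97M-V/def2-TZVP//B3LYP-D3(BJ)/def2-SVP in the gas phase. The geometry's level has a reaction energy that comes to -19.5 kcal/mol between the minima at the two ends of the path, in electronic energy at B3LYP-D3(BJ)/def2-SVP in the gas phase. The step also has a reaction energy that comes to -31.4 kcal/mol between the separate, relaxed molecules of the two sides, in electronic energy at ωB97M-V/def2-TZVP//B3LYP-D3(BJ)/def2-SVP in the gas phase. On the energy of the whole step: the blind forecast of -16.0 kcal/mol for the reaction energy in electronic energy between the separate, relaxed molecules of the two sides at ωB97M-V/def2-TZVP//B3LYP-D3(BJ)/def2-SVP in the gas phase lies 15.4 kcal/mol over the calculated value.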